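The bonds to be made and broken stand in this reaction: `[H]/N=C\[C:9](=N\[H])[C:1](=[O:2])[NH2:3]>>[O+:2]#[C-:1].[H]/N=C\[C:9](=N\[H])[NH2:3]`. Steps of two public data sets, computed anew, with the same pattern of forming, breaking and order-changing bonds between the same elements make up its class. One bond forms, C9-N3, and two bonds break, C1-C9 and C1-N3. The bond C1-O2 also changes: it is drawn as a double bond in the reactant and as a triple bond in the carbon monoxide on the product side.

The reactant is a neutral open chain with no formal charges. C1 is the carbon of a primary amide, and it has three neighbours: O2 as its carbonyl oxygen, N3 as an amino nitrogen with two hydrogens, and C9. C9 carries no hydrogen. It is the carbon of an imine, double-bonded to a nitrogen that bears one hydrogen. Besides C1, its other neighbour is the carbon of a second imine unit, a carbon with one hydrogen that is double-bonded to a nitrogen with one hydrogen. Both imine units appear unchanged on the two sides of the arrow, and both hydrogens stay on N3.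

Two molecules come out of the one. The new bond C9-N3 puts the amino group on C9, which now bears that nitrogen in place of C1, and the organic product is an amidine. C1 and O2 leave as carbon monoxide, drawn with a formal negative charge on C1 and a formal positive charge on O2. At the saddle point, three of the four labelled atoms form a ring, and a bond that changes lies outside it.

On geometries from B3LYP-D3(BJ)/def2-SVP throughout: electronic energies in the gas phase, with barriers from the minimum at the reactant end of the path. From B3LYP/def2-SVP to B3LYP-D3(BJ)/def2-SVP this step's barrier goes from 81.9 kcal/mol to 81.8 kcal/mol: by -0.1 kcal/mol. In its class, 58 steps computed alike, the same change comes to -0.6 kcal/mol in the median and to between -1.3 kcal/mol and -0.1 kcal/mol in eight of ten: this step lies at the upper edge of that span. For a next step of this class computed alike: add the class's median to the barrier at B3LYP/def2-SVP and allow for 0.7 kcal/mol: in eight of ten or more of these steps the sum lay that near the barrier at B3LYP-D3(BJ)/def2-SVP. This step's own sum, 81.3 kcal/mol, misses its barrier at B3LYP-D3(BJ)/def2-SVP by 0.5 kcal/mol: within the allowance; with nothing added the two barriers lie 0.1 kcal/mol apart; this step is one of the 58 steps counted.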